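The difluoromethyl member: `C[C:7]1=[CH:4][CH2:3][S:10](=O)(=O)[CH2:2][CH:8]=[C:1]1C(F)F>>C/[C:7]([CH:4]=[CH2:3])=[C:1](\C(F)F)[CH:8]=[CH2:2].O=[S:10]=O`. The bromo member: `C[C:7]1=[CH:4][CH2:3][S:10](=O)(=O)[CH2:2][CH:8]=[C:1]1Br>>C/[C:7]([CH:4]=[CH2:3])=[C:1](\Br)[CH:8]=[CH2:2].O=[S:10]=O`. Each of the two reactions drawn here, read from left to right, is a cheletropic loss of sulfur dioxide from a 2,7-dihydrothiepine 1,1-dioxide to a hexa-1,3,5-triene whose middle double bond is cis along the chain.

One change separates the two structures: C1 carries a difluoromethyl group in the difluoromethyl member and a bromine atom in the bromo member. Each reactant is a seven-membered ring of six carbon atoms and one sulfur atom, and the sulfur atom bears two oxygen atoms. Within the ring, S10 is bonded to the methylene carbons C2 and C3, C2 is bonded to C8, and C3 is bonded to C4. C8 is double-bonded to C1, C4 is double-bonded to C7, and a single bond joins C1 to C7, where a methyl group sits in both members. In both reactions, C3-S10 and C2-S10 break. C3-C4, C7-C1 and C8-C2 each rise to a double bond, while C4-C7 and C1-C8 each drop to a single bond. The changed group therefore sits on an atom of two bonds that change order; that atom, C1, is bonded to C8, the neighbour of C2, which loses its bond to sulfur. The products are sulfur dioxide, made of S10 and its two oxygen atoms, and a six-carbon chain running C2, C8, C1, C7, C4, C3, with the changed group still on C1.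

A barrier means, for both members, the height above the reactant at its lowest located minimum; at 1.0 kcal/mol or less a gap counts as too close to call; the energies in both media rest on the geometries optimised in the gas phase; the kind of energy and the level stay the same throughout: electronic energy, at B3LYP-D3(BJ)/def2-SVP. The barriers in the gas phase are 23.5 kcal/mol for the difluoromethyl member and 21.8 kcal/mol for the bromo member: the two lie 1.7 kcal/mol apart, and the bromo member has the lower barrier. In a conductor-like polarizable continuum model of toluene, the difluoromethyl member has a barrier of 24.2 kcal/mol and the bromo member one of 22.6 kcal/mol, a gap of 1.6 kcal/mol with the bromo member as the lower. Going from the gas phase to the conductor-like model of toluene, the barrier of the difluoromethyl member moves by +0.7 kcal/mol, that of the bromo member by +0.8 kcal/mol; taken as the bromo member's barrier less the difluoromethyl member's, the gap is -1.7 kcal/mol in the gas phase and -1.6 kcal/mol in the conductor-like model of toluene, a move of 0.1 kcal/mol. With 128 pairs of 92 reactions of this class counted, 0.7 kcal/mol is the median size of a barrier's move and 0.1 kcal/mol that of a gap's; eight of ten gaps move by 0.3 kcal/mol or less; where the gap is called in the gas phase, in 67 pairs, the order holds in the conductor-like model of toluene in 61, turns in none and is too close to call in 6; the count takes in this pair too. With a further pair of the class in view, what the gap is in the gas phase serves as the estimate in the conductor-like model of toluene, and eight of ten stay within 0.3 kcal/mol of that; a barrier by itself moves by 0.7 kcal/mol in the median, at least twice as far as a gap (0.1 kcal/mol); these numbers are on the change of medium alone, not on how true the continuum model is. Worked on this pair: a move of 0.1 kcal/mol, within the allowance of 0.3 kcal/mol; the order of the two holds, with the bromo member the lower in the gas phase as in the conductor-like model of toluene.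

How often such an estimate holds was counted on some computed cases of the class; for further cases it may hold less often.

Outside that comparison, on the same geometries, the more reliable ωB97M-V/def2-TZVP gives gas-phase barriers of 40.3 kcal/mol for the difluoromethyl member and 38.7 kcal/mol for the bromo member.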